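Bonds to be made and broken, by atom label, start from this drawing: `COc1cccc(-c2cc[n:5][c:6]([N:9]=[N+:1]=[N-:2])c2)c1>>COc1cccc(-c2cc[n:5]3[c:6](c2)[n:9][n:1][n:2]3)c1`. The step drawn here, read from left to right, is an azide-tetrazole ring closure. One bond has to be made, N5-N2, and none has to be broken. The two sides hold the same atoms, with no partner and no leaving fragment: a single molecule closes on itself. The reactant is a pyridine. N5 is its ring nitrogen, bonded to two ring carbons and bearing no substituent. C6 is one of those two carbons; it carries no hydrogen, and its substituent is the azide group, tied on through N9. The azide is drawn as a chain of three nitrogens, N9, N1 and N2, with a formal plus charge on N1 and a formal minus charge on N2. N2 is the free end of that chain, bonded to N1 alone. One ring carbon away from C6, the pyridine carries a meta-methoxyphenyl group. In the product, N5-N2 closes a new five-membered ring of four nitrogens and one carbon, fused to the six-membered ring at N5 and C6. N5 now bears three ring bonds and N2 bears two, and the formal charges of the azide are gone from the drawing. C6-N9 gains double-bond character. On geometries from B3LYP-D3(BJ)/def2-SVP throughout: electronic energies in the gas phase, with barriers from the reactant at its lowest located minimum. The barrier of this step: 23.6 kcal/mol at M06-2X/def2-TZVP; 20.2 kcal/mol at ωB97M-V/def2-TZVP; the move, -3.4 kcal/mol. In its class 430 steps are computed alike, median move -3.4 kcal/mol; eight of ten moves range from -3.6 kcal/mol to -2.9 kcal/mol: this step lies inside that span. The ωB97M-V/def2-TZVP barrier of a next step computed alike is estimated from its M06-2X/def2-TZVP barrier by adding the class's median, and 0.5 kcal/mol is the allowance: it held in eight of ten or more of these steps. With nothing added this step's barriers at M06-2X/def2-TZVP and at ωB97M-V/def2-TZVP lie 3.4 kcal/mol apart; the sum with the median is 20.2 kcal/mol, 0.0 kcal/mol the distance left: within the allowance. This step is itself among the 430 steps counted.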